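How does the step `C/[CH:9]=[CH:3]\[O:2][B:4](C)C.C[CH:7]=[O:1]>>C[C@H:9]([CH:3]=[O:2])[C@@H:7](C)[O:1][B:4](C)C` run, bond by bond, and how high is its barrier?

In `C/[CH:9]=[CH:3]\[O:2][B:4](C)C` C9 carries a methyl group and a hydrogen and is double-bonded to C3; C3 carries O2, and O2 is bonded to B4, which bears two methyl groups. In `C[CH:7]=[O:1]` C7 carries a methyl group and a hydrogen and is double-bonded to O1. The drawn product `C[C@H:9]([CH:3]=[O:2])[C@@H:7](C)[O:1][B:4](C)C` has C9 joined to C7, B4 on O1, and a double bond between C3 and O2. Two bonds form, C9-C7 and B4-O1, and one breaks, O2-B4. C9-C3 drops to a single bond, O1-C7 drops to a single bond, and C3-O2 rises to a double bond. At the transition state the reacting atoms form a ring of six, in the chair shape.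

The step drawn here, read from left to right, is an aldol addition of a boron enolate to an aldehyde over a ring of six in which boron passes from the enolate's oxygen to the aldehyde's.

From the structures one would expect the three bond changes to be linked in a single continuous stage. The forecaster reasoned that the contact between B4 and O1 would cost little energy. It reasoned that C9-C7 would demand the most reorganization. It expected B4-O1 to change before O2-B4. O2-B4 should give way as O2 took on carbonyl character. The forecaster argued that a simple aldehyde and a nucleophilic enolate should reach the transition state with C9-C7 still long. It concluded that the transition state would be central. It guessed a value for the barrier above the complex of the two partners.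

For the calculation, barriers are counted from the complex of the two partners; unless something else is named they are given in electronic energy, in the gas phase, at B3LYP-D3(BJ)/def2-SVP. Bond orders are Wiberg bond orders in the IAO basis and charges are IAO charges.

Take C9-C7, B4-O1 and O2-B4 along the path. At 26% of the stretch of the path in which the bonds change the electronic energy at B3LYP-D3(BJ)/def2-SVP in the gas phase is 4.0 kcal/mol above the complex of the two partners, with C9-C7 at 2.85 Å (bond order 0.08), B4-O1 at 1.77 Å (0.48), O2-B4 at 1.46 Å (0.89).

Where does the transition state lie? The transition state comes at 55% of the stretch of the path in which the bonds change. The blind forecast that the transition state would be central holds: judged by how far the bond changes have come at the transition state, 50% on average (under 40% early, over 60% late), the transition state is central; the per cent of the stretch says where it lies on the way, which is another measure.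

How high is the barrier? The calculation gives a 9.2 kcal/mol barrier in electronic energy above the complex of the two partners at ωB97M-V/def2-TZVP//B3LYP-D3(BJ)/def2-SVP in the gas phase. The path itself carries an 8.0 kcal/mol barrier in electronic energy above the complex of the two partners at B3LYP-D3(BJ)/def2-SVP in the gas phase. The blind forecast of 12.0 kcal/mol for the barrier in electronic energy above the complex of the two partners at B3LYP-D3(BJ)/def2-SVP in the gas phase was 4.0 kcal/mol too high.

Do the bonds change together or one after the other? Along the path O2-B4 and C9-C7 change together. On B4-O1 and O2-B4, the blind forecast that B4-O1 would change before O2-B4 along the path stays open: the calculation does not settle it. The forecast that the path would run in one stage holds: the path has a single stage.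

Once more, look at C9-C7, B4-O1 and O2-B4. At 99% of the stretch of the path in which the bonds change the electronic energy at B3LYP-D3(BJ)/def2-SVP in the gas phase is 14.2 kcal/mol below the complex of the two partners, with C9-C7 at 1.56 Å (bond order 0.95), B4-O1 at 1.38 Å (1.16), O2-B4 at 2.47 Å (0.09).

At 99% of that stretch the path is not yet at its end: the energy there lies 4.4 kcal/mol above the minimum at the product end of the path. The step has a reaction energy of -18.6 kcal/mol in electronic energy between the minima at the two ends of the path at B3LYP-D3(BJ)/def2-SVP in the gas phase.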